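Take the allyl member as drawn: `C=CC[N+:8](=[CH2:2])[O-:1].O=[N+]([O-])/[CH:6]=[CH:9]/C(F)(F)F>>C=CC[N:8]1[CH2:2][C@H:6]([N+](=O)[O-])[C@@H:9](C(F)(F)F)[O:1]1`. One molecule, `C=CC[N+:8](=[CH2:2])[O-:1]`, has N8 at its centre with a formal positive charge. N8 carries a double bond to the methylene carbon C2, a single bond to the negatively charged oxygen O1, and the allyl group. The other molecule, `O=[N+]([O-])/[CH:6]=[CH:9]/C(F)(F)F`, has a double bond between C6 and C9. C6 bears the nitro group, and C9 bears the trifluoromethyl group.

What must happen to these atoms? Two bonds form in every member, C2-C6 and O1-C9, so C2, N8, O1, C9 and C6 close a ring of five atoms. C6-C9 drops to a single bond, and C2-N8 drops to a single bond.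

What differs from member to member? The partner with the nitro group stays the same in all four, and the change lies in the group on N8, two bonds from C2 and two bonds from O1. Beside the allyl compound stand `[CH2:2]=[N+:8]([O-:1])CC` with the ethyl group, `[CH2:2]=[N+:8]([O-:1])CC(=O)OC` with the (methoxycarbonyl)methyl group and `[CH2:2]=[N+:8]([O-:1])C1CC1` with the cyclopropyl group. Three members join N8 to a methylene carbon. Behind that carbon comes a carbon-carbon double bond in the allyl member, a methyl group in the ethyl member and an ester group in the (methoxycarbonyl)methyl member. The cyclopropyl member joins N8 to a ring carbon that bears two further ring carbons.

What order might one draw from these structures alone? The forecaster reasoned that density added to C2 and O1 would ease the addition, and it thought that density pulled away would make the barrier climb. The forecaster expected that the ethyl group would give the lowest barrier as a plain alkyl donor. The forecaster thought that the cyclopropyl group would come second, as a donor attached through a branched carbon that would sit closer to the reacting atoms. The forecaster judged that the allyl group would be a weaker donor than the ethyl group and would land third. The forecaster expected that the ester would pull density away from the nitrogen side and would give the highest barrier of the four.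

How high are the barriers? Here the level is ωB97M-V/def2-TZVP//B3LYP-D3(BJ)/def2-SVP in the gas phase, energies are told in electronic energy and a barrier is measured from the separated molecules, save where something else is named. Each member's transition state is the exo one; the endo paths are not compared here. The blind forecast that the barriers would rise in the order the ethyl member, the cyclopropyl member, the allyl member and the (methoxycarbonyl)methyl member does not hold: in rising order of the barrier in electronic energy above the separated molecules at ωB97M-V/def2-TZVP//B3LYP-D3(BJ)/def2-SVP in the gas phase: the (methoxycarbonyl)methyl member, 0.4 kcal/mol, and the allyl member, 1.2 kcal/mol, about the same; the ethyl member, 2.6 kcal/mol; the cyclopropyl member, 4.7 kcal/mol. Across the series the calculation finds a range of 4.3 kcal/mol between the lowest and the highest value of the barrier in electronic energy above the separated molecules at ωB97M-V/def2-TZVP//B3LYP-D3(BJ)/def2-SVP in the gas phase in the series.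

Now the energy of the whole step. The calculation finds a reaction energy for the allyl member of -39.1 kcal/mol in electronic energy between the separate, relaxed molecules of the two sides at ωB97M-V/def2-TZVP//B3LYP-D3(BJ)/def2-SVP in the gas phase. The next addition has a reaction energy for the ethyl member of -38.0 kcal/mol in electronic energy between the separate, relaxed molecules of the two sides at ωB97M-V/def2-TZVP//B3LYP-D3(BJ)/def2-SVP in the gas phase. Another gives a reaction energy for the (methoxycarbonyl)methyl member of -40.2 kcal/mol in electronic energy between the separate, relaxed molecules of the two sides at ωB97M-V/def2-TZVP//B3LYP-D3(BJ)/def2-SVP in the gas phase. The remaining one shows a reaction energy for the cyclopropyl member of -38.7 kcal/mol in electronic energy between the separate, relaxed molecules of the two sides at ωB97M-V/def2-TZVP//B3LYP-D3(BJ)/def2-SVP in the gas phase. Does the reaction energy go along with the barrier here?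

Among the four members, in every pair that differs in both, the lower barrier in electronic energy above the separated molecules at ωB97M-V/def2-TZVP//B3LYP-D3(BJ)/def2-SVP in the gas phase goes with the lower reaction energy between the separate, relaxed molecules of the two sides; in two further pairs the barrier differs though the reaction energy does not.

Now to the forming bonds. By bond order is meant the Wiberg bond order in the IAO basis, at B3LYP-D3(BJ)/def2-SVP. How far have they come at the saddle point? Bond by bond, C2-C6 stands at 33% of its change in bond order at the transition state of the allyl member, and O1-C9 stands at 43% of its change in bond order. In the next addition, C2-C6 stands at 33% of its change in bond order at the transition state of the ethyl member, and O1-C9 stands at 43% of its change in bond order. Turning to the ester-bearing group, C2-C6 stands at 35% of its change in bond order at the transition state of the (methoxycarbonyl)methyl member, and O1-C9 stands at 42% of its change in bond order. For the ring on nitrogen, C2-C6 stands at 33% of its change in bond order at the transition state of the cyclopropyl member, and O1-C9 stands at 43% of its change in bond order.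

How evenly do the two new bonds share the change? The computed structures give a synchronicity of 0.87 at the transition state of the allyl member and a synchronicity of 0.87 at the transition state of the ethyl member. Beside them stand a synchronicity of 0.90 at the transition state of the (methoxycarbonyl)methyl member and a synchronicity of 0.87 at the transition state of the cyclopropyl member. As for the place of the saddle point on the path, the transition state is early in all four members.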